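In `[CH:4]#[N+:1][CH2-:7].CSC1=CC(=O)[CH:3]=[CH:6]C1=O>>CSC1=CC(=O)[C@H:3]2[CH:4]=[N:1][CH2:7][C@H:6]2C1=O` the bonds to be made are C4-C3 and C7-C6. As drawn, from left to right, this step is a 1,3-dipolar cycloaddition of a nitrile ylide to an alkene. Partner A is `[CH:4]#[N+:1][CH2-:7]`, which bears N1, C4 and C7, and partner B is `CSC1=CC(=O)[CH:3]=[CH:6]C1=O`, which bears C3 and C6. In partner A, N1 carries a formal positive charge and stands between C4, a terminal carbon with one hydrogen and a triple bond to N1, and C7, a methylene end with a formal negative charge. In partner B, C3 and C6 are the two hydrogen-bearing carbons of a ring double bond, and each sits next to a ring carbonyl group; the methylthio group stands on the other ring double bond. C3-C6 drops to a single bond, and C4 and N1 end up joined by a double bond. The product carries a new five-membered ring fused to the six-membered ring of partner B.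

How far apart are the reacting carbons at the transition state, and how far have the new bonds come? The optimised saddle point, with a single imaginary frequency of 278i cm-1, has lengths of 2.33 Å for C4-C3 and 2.63 Å for C7-C6 at the transition state. The product has a C4-C3 distance of 1.52 Å at the product end of the path and a C7-C6 distance of 1.57 Å. Bond orders are Wiberg bond orders in the IAO basis and charges are IAO charges, at B3LYP-D3(BJ)/def2-SVP. In these terms, the bond order of C4-C3 at the transition state, 0.25, is larger than that of C7-C6, 0.17, and on average the two forming bonds stand at 19% of their change in bond order at the transition state. Among the existing bonds, the saddle point shows a bond order of 1.57 for C3-C6 and a bond order of 1.49 for N1-C7. The transition state is early.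

Which pairing of occupied and empty orbitals has the narrower gap? The orbital energies of the two partners answer this: the gap from the HOMO of partner B to the LUMO of partner A at B3LYP-D3(BJ)/def2-SVP, 6.2 eV, is larger than the gap from the HOMO of partner A to the LUMO of partner B at B3LYP-D3(BJ)/def2-SVP, 2.3 eV. How does the charge on the reacting carbons respond? On partner A the calculation has C4 with a charge of -0.16 e at the reactant end of the path and C4 with a charge of -0.06 e at the transition state. On partner B it has C6 with a charge of -0.18 e at the reactant end of the path and C6 with a charge of -0.22 e at the transition state.

What does bending each partner into its saddle-point shape cost, and how high is the step? What follows is electronic energy at ωB97M-V/def2-TZVP on geometries from B3LYP-D3(BJ)/def2-SVP in the gas phase, with each barrier counted from the separated molecules, wherever nothing else is named. For the bending, the electronic distortion energy of partner A at B3LYP-D3(BJ)/def2-SVP in the gas phase, 8.6 kcal/mol, is larger than that of partner B, 3.3 kcal/mol. Against this cost stands an electronic interaction energy of -18.1 kcal/mol between the two distorted partners at the transition state at B3LYP-D3(BJ)/def2-SVP in the gas phase. The saddle point itself comes out with a barrier of -3.3 kcal/mol in electronic energy above the separated molecules at ωB97M-V/def2-TZVP//B3LYP-D3(BJ)/def2-SVP in the gas phase. The climb to the same saddle point is a barrier of 3.3 kcal/mol in electronic energy above the complex of the two partners at ωB97M-V/def2-TZVP//B3LYP-D3(BJ)/def2-SVP in the gas phase. The minus sign means that the saddle point lies below the separated molecules, which first bind to a complex 6.6 kcal/mol below them. Where does the step end? It closes with a -73.0 kcal/mol reaction energy in electronic energy between the separate, relaxed molecules of the two sides at ωB97M-V/def2-TZVP//B3LYP-D3(BJ)/def2-SVP in the gas phase.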